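What is the barrier of the step `C/[C:7](=[CH:2]/[C:3](C(F)(F)F)=[O:6])[O:1][C:8](=O)c1ccoc1>>C[C:7](/[CH:2]=[C:3](/C(F)(F)F)[O:6][C:8](=O)c1ccoc1)=[O:1]`, and how many numbers can carry that name?

The bond O6-C8 forms and the bond O1-C8 breaks. C8 is the carbonyl carbon attached to the furan ring. In the reactant it is attached to O1, on C7, which carries the methyl group; in the product it is attached to O6, on C3, which carries the trifluoromethyl group. C2 links C7 and C3 on both sides, so the chain O1, C7, C2, C3, O6 is where the bonds rearrange. C3-C2 rises to a double bond, C7-O1 rises to a double bond, O6-C3 drops to a single bond and C2-C7 drops to a single bond. The step drawn here, read from left to right, is a 1,5-shift of an acyl group between the two oxygens of an enol ester of a 1,3-dicarbonyl compound.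

How high does the saddle point of this step stand above the reactant? Is that height one number, or does it move with the kind of energy, the level of theory and the medium?

Unless something else is named, an energy here is an electronic energy at ωB97M-V/def2-TZVP on geometries from B3LYP-D3(BJ)/def2-SVP in the gas phase, and a barrier is counted from the reactant at its lowest located minimum. On this convention the calculation assigns the step a 19.2 kcal/mol barrier in electronic energy above the reactant at its lowest located minimum at ωB97M-V/def2-TZVP//B3LYP-D3(BJ)/def2-SVP in the gas phase.

Now the kind of energy. Zero-point energy comes in with an 18.3 kcal/mol barrier in electronic energy with zero-point energy above the reactant at its lowest located minimum at ωB97M-V/def2-TZVP//B3LYP-D3(BJ)/def2-SVP in the gas phase. Going from electronic energy to electronic energy with zero-point energy at B3LYP-D3(BJ)/def2-SVP in the gas phase moves the barrier, counted from the reactant at its lowest located minimum, by 0.9 kcal/mol, which counts as about the same. The next kind brings an 18.0 kcal/mol barrier in enthalpy above the reactant at its lowest located minimum at ωB97M-V/def2-TZVP//B3LYP-D3(BJ)/def2-SVP in the gas phase. Going from electronic energy to enthalpy at B3LYP-D3(BJ)/def2-SVP in the gas phase lowers the barrier, counted from the reactant at its lowest located minimum, by 1.2 kcal/mol.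

The free energy of activation is the difference in Gibbs free energy between the saddle point and the reactant, the quantity that enters a rate constant in transition state theory. The harmonic treatment gives an 18.9 kcal/mol barrier in free energy (harmonic, 1 atm) above the reactant at its lowest located minimum at ωB97M-V/def2-TZVP//B3LYP-D3(BJ)/def2-SVP in the gas phase. Going from electronic energy to free energy (harmonic, 1 atm) at B3LYP-D3(BJ)/def2-SVP in the gas phase moves the barrier, counted from the reactant at its lowest located minimum, by 0.3 kcal/mol, which counts as about the same. A change of standard state gives an 18.9 kcal/mol barrier in free energy (harmonic, 1 M) above the reactant at its lowest located minimum at ωB97M-V/def2-TZVP//B3LYP-D3(BJ)/def2-SVP in the gas phase. The treatment of low modes brings an 18.8 kcal/mol barrier in free energy (low modes after Grimme, 1 atm) above the reactant at its lowest located minimum at ωB97M-V/def2-TZVP//B3LYP-D3(BJ)/def2-SVP in the gas phase. With both choices made, the step has an 18.8 kcal/mol barrier in free energy (low modes after Grimme, 1 M) above the reactant at its lowest located minimum at ωB97M-V/def2-TZVP//B3LYP-D3(BJ)/def2-SVP in the gas phase.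

Next comes the level of theory, with the structures held fixed. Keeping the structures of the saddle point and of the minima on both sides as B3LYP-D3(BJ)/def2-SVP gave them, the barrier in electronic energy above the reactant at its lowest located minimum in the gas phase is 16.9 kcal/mol at B3LYP-D3(BJ)/def2-SVP, 17.1 kcal/mol at B3LYP-D3(BJ)/def2-TZVP, 21.5 kcal/mol at M06-2X/6-311+G(d,p), 20.2 kcal/mol at ωB97X-D/def2-TZVP and 19.2 kcal/mol at ωB97M-V/def2-TZVP. Each of these can be set against the level of the geometries. Going from B3LYP-D3(BJ)/def2-SVP to B3LYP-D3(BJ)/def2-TZVP//B3LYP-D3(BJ)/def2-SVP, in electronic energy in the gas phase, moves the barrier, counted from the reactant at its lowest located minimum, by 0.2 kcal/mol, which counts as about the same. Going from B3LYP-D3(BJ)/def2-SVP to M06-2X/6-311+G(d,p)//B3LYP-D3(BJ)/def2-SVP, in electronic energy in the gas phase, raises the barrier, counted from the reactant at its lowest located minimum, by 4.6 kcal/mol. Going from B3LYP-D3(BJ)/def2-SVP to ωB97X-D/def2-TZVP//B3LYP-D3(BJ)/def2-SVP, in electronic energy in the gas phase, raises the barrier, counted from the reactant at its lowest located minimum, by 3.3 kcal/mol.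

The continuum solvent models remain. Going from the gas phase to a conductor-like polarizable continuum model of toluene at B3LYP-D3(BJ)/def2-SVP, in electronic energy, moves the barrier, counted from the reactant at its lowest located minimum, by 0.6 kcal/mol, which counts as about the same. Going from the gas phase to the SMD (solvation model based on density) continuum model of toluene at B3LYP-D3(BJ)/def2-SVP, in electronic energy, moves the barrier, counted from the reactant at its lowest located minimum, by 0.3 kcal/mol, which counts as about the same. Going from the gas phase to a conductor-like polarizable continuum model of acetonitrile at B3LYP-D3(BJ)/def2-SVP, in electronic energy, raises the barrier, counted from the reactant at its lowest located minimum, by 1.1 kcal/mol. Going from the gas phase to the SMD (solvation model based on density) continuum model of acetonitrile at B3LYP-D3(BJ)/def2-SVP, in electronic energy, moves the barrier, counted from the reactant at its lowest located minimum, by 0.8 kcal/mol, which counts as about the same.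

It remains to see where the step leads. The step has a reaction energy in electronic energy between the minima at the two ends of the path at B3LYP-D3(BJ)/def2-SVP in the gas phase that comes to 0.0 kcal/mol. The path shows a reaction energy in electronic energy between the minima at the two ends of the path at ωB97M-V/def2-TZVP//B3LYP-D3(BJ)/def2-SVP in the gas phase that comes to -0.2 kcal/mol.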